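The acetoxy member: `CC(=O)O[C:4]1=[C:6](C)[CH2:9][S:8](=O)(=O)[CH2:5]1>>CC(=O)O[C:4]([C:6](C)=[CH2:9])=[CH2:5].O=[S:8]=O`. The methoxycarbonyl member: `COC(=O)[C:4]1=[C:6](C)[CH2:9][S:8](=O)(=O)[CH2:5]1>>COC(=O)[C:4]([C:6](C)=[CH2:9])=[CH2:5].O=[S:8]=O`. Read from left to right, both reactions drawn here are of one class: each is a cheletropic loss of sulfur dioxide from a 3-sulfolene to a diene.

Both reactions share the same core. Each starting material is a five-membered ring of four carbons and one sulfur, with C4, C6, C9, S8 and C5 in that order around the ring. S8 carries two oxygens and sits between the two ring methylene carbons, C5 and C9. C4 and C6 are joined by the ring double bond, and C6 carries a methyl group. In the acetoxy member and the methoxycarbonyl member alike, two bonds break, C9-S8 and C5-S8, and S8 leaves the ring with its two oxygens as sulfur dioxide. The carbon chain stays connected and its bonds reorganise: C6-C4 drops to a single bond, while C9-C6 and C4-C5 each rise to a double bond. The carbon product is an open-chain diene with methylene ends at C5 and C9.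

The one change is the group on C4. In the acetoxy member C4 holds an oxygen, which carries an acetyl group; in the methoxycarbonyl member C4 holds a carbonyl carbon, which carries a methoxy oxygen. Either way the group sits on a carbon with no bond to sulfur, next to C5, which loses its bond to S8, and it stays on C4 in the diene.

For either member a barrier is the height above the reactant at its lowest located minimum; all barriers here come from one level, B3LYP-D3(BJ)/def2-SVP, in the gas phase; one set of geometries, from B3LYP-D3(BJ)/def2-SVP, serves both kinds of energy, and the harmonic frequencies come from there too; at 1.0 kcal/mol or less a gap counts as too close to call; for the free energies every molecule counts as an ideal gas at 1 atm and 298.15 K.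

The acetoxy member's barrier stands at 21.3 kcal/mol and the methoxycarbonyl member's at 22.4 kcal/mol in electronic energy; the gap is 1.1 kcal/mol, and the lower barrier is the acetoxy member's.

In free energy one finds a barrier of 17.3 kcal/mol for the acetoxy member and of 19.6 kcal/mol for the methoxycarbonyl member: the acetoxy member has the lower one, by 2.3 kcal/mol.

Going from electronic energy to free energy, the barrier of the acetoxy member moves by -4.0 kcal/mol, that of the methoxycarbonyl member by -2.8 kcal/mol; with its sign, as the methoxycarbonyl member's barrier less the acetoxy member's, the gap reads +1.1 kcal/mol and then +2.3 kcal/mol: a move of 1.2 kcal/mol.

Among 397 counted pairs that 293 reactions of the class form, the same change of the kind of energy moves a barrier by 2.5 kcal/mol in the median and a pair's gap by 0.4 kcal/mol, sizes without sign; eight of ten gaps move by 1.2 kcal/mol or less; where the gap is called in electronic energy, in 225 pairs, the order holds in free energy in 179, turns in none and is too close to call in 46; the count holds this pair too.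

With a further pair of the class in view, what the gap is in electronic energy serves as the estimate in free energy, and 1.2 kcal/mol is what eight of ten keep within; against a gap's 0.4 kcal/mol, a barrier's own median move is 2.5 kcal/mol: twice as much or more; none of these numbers says how accurate the harmonic treatment is.

With 1.2 kcal/mol, the move of this pair's gap lies within the 1.2 kcal/mol that eight of ten keep; and the order stands: the lower barrier is the acetoxy member's in electronic energy and in free energy.

How often such an estimate holds was counted on some computed cases of the class; for further cases it may hold less often.

Outside that comparison, on the same geometries, the more reliable ωB97M-V/def2-TZVP gives electronic barriers of 35.3 kcal/mol for the acetoxy member and 36.1 kcal/mol for the methoxycarbonyl member.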